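Which bonds have to be made and broken between the labelled atoms of `O=[C:7]=[CH:9]Br.O=[N+]([O-])c1cccc([CH:3]=[O:5])c1>>O=[N+]([O-])c1cccc([C@@H:3]2[C@H:9](Br)[C:7](=O)[O:5]2)c1`, and what margin does a further step of its class need?

As drawn, from left to right, this step is a [2+2] cycloaddition of a ketene with a carbonyl compound to a beta-lactone.

Two bonds form: C9-C3 joins the ketene carbon C9 to the aldehyde carbon C3, and C7-O5 joins the ketene carbon C7 to the aldehyde oxygen O5. C9-C7, a double bond in the ketene, drops to a single bond, and C3-O5, the double bond of the aldehyde, drops to a single bond. Neither partner loses an atom. In the ketene `O=[C:7]=[CH:9]Br`, C7 is bonded to C9 and doubly to an oxygen, and C9 carries one hydrogen and one bromine. In the aldehyde `[O:5]=[CH:3]c1cccc([N+](=O)[O-])c1`, C3 is bonded to one hydrogen, to O5 and to a benzene ring. That ring carries a nitro group meta to the ring carbon that holds C3, with a formal plus charge on its nitrogen and a formal minus charge on one of its oxygens. The product `O=[C:7]1[O:5][C@H:3](c2cccc([N+](=O)[O-])c2)[C@@H:9]1Br` has a four-membered ring of C3, C9, C7 and O5. C7 is a carbonyl carbon there, with its oxygen outside the ring. C9 bears a hydrogen and the bromine, and C3 bears a hydrogen and the nitrophenyl group. C3 and C9 are each bonded to four different groups, and the drawing fixes the configuration at both stereocentres.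

The energies are electronic, in the gas phase; one set of geometries, optimised at B3LYP-D3(BJ)/def2-SVP, serves both levels; a reaction energy is the difference between the separate, relaxed molecules of the two sides. From B3LYP/def2-SVP to B3LYP-D3(BJ)/def2-SVP this step's reaction energy goes from -25.0 kcal/mol to -31.7 kcal/mol: the reaction energy shifts by -6.7 kcal/mol. For this class (383 counted steps), the shift has a median of -5.6 kcal/mol, eight of ten from -7.2 kcal/mol to -4.3 kcal/mol; this step, one of those counted, lies inside that span. With a further step of this class in hand, the reaction energy at B3LYP-D3(BJ)/def2-SVP is estimated as the one at B3LYP/def2-SVP less 5.6 kcal/mol; the margin is 1.6 kcal/mol, as far as that span reaches from the median; the margin tells how well the one level can stand in for the other in this class, not how accurate either is. For this step the rule yields -25.0 kcal/mol less 5.6 kcal/mol, that is -30.6 kcal/mol, where B3LYP-D3(BJ)/def2-SVP gives -31.7 kcal/mol, a gap of 1.1 kcal/mol, inside the margin.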